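`CC1(C)CN(C(=O)[CH2:3][N:9]2[CH2:1][C@@H:10]([CH3:6])[NH:2][CH2:4][C@@H:7]2[CH2:5]N2Cc3cc(C#N)ccc3C2=O)c2cc(Cc3ccc(F)cc3F)nnc21`

Every bond stays in place through this step, and the methyl group C6 on C10, the acetamide arm on N9 and the side chain on C7, with its nitrile-bearing isoindolinone, all ride along intact. Here is the molecule: `CC1(C)CN(C(=O)[CH2:3][N:9]2[CH2:1][C@@H:10]([CH3:6])[NH:2][CH2:4][C@@H:7]2[CH2:5]N2Cc3cc(C#N)ccc3C2=O)c2cc(Cc3ccc(F)cc3F)nnc21`

No bond forms or breaks: this is a piperazine ring leaving its chair. The atoms that move run C10-C1-N9-C7-C4-N2, and N2 bonds back to C10 to complete the ring. Geometries and energies come from OrbMol v2, a neural network potential. C6 on C10 is axial, C3 on N9 is equatorial, C5 on C7 is axial and H2 on N2 is axial in the starting chair.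

The forecaster read the drawing and saw the groups on C10 and C7 lying across the ring from each other, both axial, which made them trans and marked this as the less favourable chair of the pair. The strain looked modest, though, for each axial group had a nitrogen on one flank: C6 faced only the lone pair of N9 and an axial hydrogen, and C5 faced the tiny H2 and an axial hydrogen. Leaving the chair for a twist form, the forecaster reasoned, would swing both groups outward and release part of that penalty, taking the end state down from the usual gap for a bare piperazine. The acetamide arm on N9 stayed outward but picked up some crowding against the C5 side chain, which kept the end clearly above the start. Folding of the side chains, with the hydrogen on N2 touching a carbonyl, might shift things a little. The passage itself was pictured as a half-chair-like squeeze with eclipsing along C10-C1 or C4-C7. It was judged easier than in a plain ring, the start being raised and the nitrogens easing the eclipsing.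

From the chair the ring goes over to a twist-boat. N9 is the atom to watch as the ring moves. The sum of the three bond angles at N9 moves from about 340° through 344° at the transition state to about 350°. At the transition state the total pucker of the ring comes to 0.54 Å; it is 0.54 Å in the chair and 0.73 Å in the twist-boat. The zero is the first minimum, the scale gas-phase electronic energy. The calculation puts a barrier of 9.0 kcal/mol on the step. Only one starting conformer was followed. The guess for the barrier, 8.5 kcal/mol, lay 0.5 kcal/mol too low. The second minimum sits 5.4 kcal/mol above the first, and the path carries a barrier of 3.6 kcal/mol for the way back. The guess for end minus start, 3.5 kcal/mol, lay 1.9 kcal/mol too low. The potential was trained to reproduce ωB97M-V/def2-TZVPD. A chair with an axial group need not be the lower of the ring's two chairs. The opposite chair lies beyond this step and was left out.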